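`O=[S:2]1(=O)[CH2:3][C:5](C(F)F)=[CH:8][C@H:6]1c1ccccc1>>O=[S:2]=O.FC(F)[C:5](=[CH2:3])/[CH:8]=[CH:6]\c1ccccc1`

`O=[S:2]1(=O)[CH2:3][C:5](C(F)(F)F)=[CH:8][C@H:6]1c1ccccc1>>O=[S:2]=O.FC(F)(F)[C:5](=[CH2:3])/[CH:8]=[CH:6]\c1ccccc1`

The two reactions shown share their class: either one, taken from left to right as drawn, is a cheletropic loss of sulfur dioxide from a 3-sulfolene to a diene.

The group on C5 is difluoromethyl in the difluoromethyl member and trifluoromethyl in the trifluoromethyl member: one hydrogen of that group is exchanged for a fluorine. On the left of each arrow stands a single molecule, a five-membered ring of one sulfur and four carbons, with two oxygens on the sulfur and a phenyl group on one ring carbon. On the right stand two molecules: sulfur dioxide, and an open-chain diene with the phenyl group at one end and a methylene at the other.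

The bond changes are the same in both members. C3-S2 breaks and C6-S2 breaks, which opens the ring and leaves S2 bonded to its two oxygens alone. The ring double bond lies between C5 and C8 on the left; on the right, C5-C8 drops to a single bond. C3-C5 rises to a double bond, and C8-C6 rises to a double bond.

The changed group stands on C5 on both sides, and C5 is itself an atom whose bonds change. C5 has no bond to sulfur. It is next to C3, one of the two carbons bonded to sulfur on the left, and C8 stands between it and C6, the other one. In the diene, C5 is an inner carbon of the chain, with the methylene carbon C3 directly on it.

The structures of reactants and products were optimised once, at B3LYP-D3(BJ)/def2-SVP, and both levels use them; right-hand side less left-hand side, taken between the separate, relaxed molecules of the two sides: that is either member's reaction energy; lower means further towards the negative; at 1.0 kcal/mol or less apart, two reaction energies are too close to call; the reaction energies compared are electronic ones, for the gas phase.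

The difluoromethyl member has a reaction energy of 17.6 kcal/mol at M06-2X/def2-TZVP, the trifluoromethyl member one of 16.4 kcal/mol; the difference comes to 1.2 kcal/mol, and the lower value belongs to the trifluoromethyl member.

For the reaction energy at ωB97M-V/def2-TZVP the calculation returns 18.5 kcal/mol for the difluoromethyl member and 17.5 kcal/mol for the trifluoromethyl member; neither is named as the lower, since 1.0 kcal/mol is too close to call.

The difference, the trifluoromethyl member's reaction energy less the difluoromethyl member's, is what a formal exchange would cost or give: the trifluoromethyl member's reaction forwards together with the difluoromethyl member's backwards.

The step from M06-2X/def2-TZVP to ωB97M-V/def2-TZVP changes the reaction energy of the difluoromethyl member by +0.9 kcal/mol and that of the trifluoromethyl member by +1.1 kcal/mol; with its sign, the difference is -1.2 kcal/mol before and -1.0 kcal/mol after the change, 0.2 kcal/mol apart.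

Within the class (397 counted pairs from 293 reactions), the median sizes are 0.9 kcal/mol for the shift of a reaction energy and 0.2 kcal/mol for the change of a difference; in eight pairs out of ten the change stays at 0.5 kcal/mol or less; for the 300 pairs that can be ranked at M06-2X/def2-TZVP, the ranking at ωB97M-V/def2-TZVP is the same in 285, reversed in none and too close to call in 15; this pair is part of that count.

If a further pair from the class is to be judged, take the difference as it stands at M06-2X/def2-TZVP and use that value at ωB97M-V/def2-TZVP: eight pairs out of ten stay within 0.5 kcal/mol; of the 300 ranked pairs the ranking survives in 285; single reaction energies are shifted at least twice as much, 0.9 kcal/mol against 0.2 kcal/mol in the median; what is measured is the change of level, not the error of either level.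

For this pair the rule is off by 0.2 kcal/mol, a miss within the 0.5 kcal/mol that covers eight pairs in ten; and a ranking is possible at M06-2X/def2-TZVP (the trifluoromethyl member lower) but not at ωB97M-V/def2-TZVP.

How often such an estimate holds was counted on some computed cases of the class; for further cases it may hold less often.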